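Start with what sits on the atoms. In `C/[CH:7]=[S+:3]/[O-:5]`, the oxide of thioacetaldehyde, C7 carries one methyl group and one hydrogen and is double-bonded to S3, and S3 carries O5. The drawing puts a formal plus charge on S3 and a formal minus charge on O5, and it places the methyl group on C7 trans to O5 across the C7-S3 double bond. The other molecule, `C[C:9]#[C:1]Br`, is bromopropyne: a carbon-carbon triple bond, C9-C1, with a methyl group on C9 and a bromine on C1.

The reaction joins the ends of these two molecules. A new bond forms between C7 and C9, and a new bond forms between O5 and C1. The C7-S3 bond drops to a single bond, and the C9-C1 bond drops to a double bond. S3-O5 is drawn as a single bond on both sides of the arrow, and the formal charges on S3 and O5 are gone from the drawn product.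

That product is `C[C:9]1=[C:1](Br)[O:5][S:3][C@@H:7]1C`. Its ring has five atoms, in the order C7, S3, O5, C1, C9: three come from the oxide and two from bromopropyne. Every group stays on its own atom. The bromine remains on C1, which is now bound to O5 and double-bonded to C9. The methyl group on C9 remains there, on the other end of the ring's one double bond. C7 keeps its methyl group and its hydrogen, is bound to S3 and C9, and is drawn as a stereocentre. The two methyl groups end up on neighbouring ring carbons, and the sulfur and oxygen stand side by side in the ring.

A card of this reaction's class is counted over 39 reactions that we have computed ourselves, each with a path that joins its two ends; each is, as drawn, a 1,3-dipolar cycloaddition of a sulfine (a thiocarbonyl oxide) to an alkyne; all of them pair a thiocarbonyl S-oxide with an internal alkyne, and vary in the group trans to the oxygen on the thiocarbonyl S-oxide's hydrogen-bearing carbon and in the group on the triple bond across from the methyl group. Energies are electronic energies at ωB97M-V/def2-TZVP//B3LYP-D3(BJ)/def2-SVP in the gas phase; a barrier counts from the separated molecules. The card's median barrier is 21.2 kcal/mol, and eight of ten of its barriers lie between 17.9 kcal/mol and 24.1 kcal/mol. The card's test on itself: each member is left out in turn and given the median of the others; the mean absolute error is 2.0 kcal/mol, and 49% of the estimates lie within two kcal/mol. The card's estimate for this reaction, made without it, comes to 21.2 kcal/mol. Its calculated barrier is 23.9 kcal/mol. This barrier lies inside the span in which eight of ten of the card's barriers lie. The estimate missed by 2.7 kcal/mol, too low; that is larger than the card's mean error of 2.0 kcal/mol. At the saddle point, C7-C9 measures 2.16 Å to 2.31 Å in eight of ten of the card's reactions, 2.28 Å by the card's estimate and 2.32 Å in the calculation; O5-C1 measures 2.09 Å to 2.28 Å in eight of ten of the card's reactions, 2.20 Å by the card's estimate and 2.13 Å in the calculation. As judged by how far its bonds have changed, the saddle point is early.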